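A: Start with what the forecaster could see: the structures, the bonds that change, the level, the medium and what was asked. It saw no number of the calculation. The reaction as drawn is `c1cc(/[N:7]=[CH:4]/[C:1]2=[C:5]([CH3:2])CCC2)ccn1>>c1cc([NH:7]/[CH:4]=[C:1]2/CCC[C:5]2=[CH2:2])ccn1`.

B: What must change, reading the drawing alone?

A: H2 leaves the methyl carbon C2 and arrives at the imine nitrogen N7, so the H2-N7 bond forms and the H2-C2 bond breaks. Along the chain from C2 to N7, C2-C5 and C1-C4 rise to double bonds, while C5-C1 and C4-N7 drop to single bonds. The step drawn here, read from left to right, is a [1,5] sigmatropic shift of hydrogen from a methyl group, cis to the imine carbon and facing the lone pair of nitrogen, to the nitrogen of a 1-azadiene, giving a dienamine.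

B: How did the forecaster get from there to a barrier?

A: The forecaster reasoned that the nitrogen lone pair and the polarity of the imine would ease the transfer. It expected the pyridine ring on N7 to stabilise the developing amine lone pair by conjugation.

B: And what would pull the other way?

A: The forecaster argued that a plain methyl carbon-hydrogen bond would resist the transfer. It thought the trade of a ring double bond for an exocyclic methylene should cost a little energy. The forecaster concluded that the barrier should come from this balance, and that one figure should be named.

B: What about the shape at the top?

A: The hydrogen was expected to sit roughly midway between C2 and N7. The forecaster reasoned that the nitrogen-hydrogen bond should be the shorter of the two, and that the bond to C2 should be the longer. The forecaster concluded that the transition state should be central.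

B: Then the calculated structures. What happens on the carbon side?

A: The calculation has H2-C2 at 1.10 Å at the reactant end of the path and then H2-C2 at 1.39 Å at the transition state. The forecast of 1.40 Å for H2-C2 came out 0.01 Å too long, which counts as a hit.

B: And on the nitrogen side?

A: Nitrogen holds H2 with H2-N7 at 1.02 Å at the product end of the path, and the computed path has H2-N7 at 1.34 Å at the transition state. The forecast of 1.33 Å for H2-N7 came out 0.01 Å too short, which counts as a hit.

B: And the bond orders?

A: Charges are IAO charges and bond orders are Wiberg bond orders in the IAO basis, at B3LYP-D3(BJ)/def2-SVP. Around the hydrogen stand a bond order of 0.43 for H2-N7 at the transition state and a bond order of 0.45 for H2-C2. The chain carries a bond order of 1.34 for C2-C5 and a bond order of 1.37 for C1-C4. Its other two bonds have a bond order of 1.38 for C5-C1 and a bond order of 1.45 for C4-N7.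

B: How far has the transfer come?

A: H2-N7 stands at 48% of its change in bond order, and H2-C2 stands at 52% of its change in bond order. On average the two forming and breaking bonds stand at 50% of their change in bond order. The blind forecast that the transition state would be central holds: this is a central transition state.

B: Now the energy.

A: Unless something else is named, an energy here is an electronic energy at PBE0-D3(BJ)/def2-SVP on geometries from B3LYP-D3(BJ)/def2-SVP in the gas phase and a barrier is counted from the minimum at the reactant end of the path. For the whole step the calculation has a 1.0 kcal/mol reaction energy between the minima at the two ends of the path, in electronic energy at PBE0-D3(BJ)/def2-SVP//B3LYP-D3(BJ)/def2-SVP in the gas phase.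

B: Does the medium move the climb?

A: The barrier, counted from the reactant at its lowest located minimum, moves by 0.1 kcal/mol on the way from the gas phase into the SMD (solvation model based on density) continuum model of acetonitrile, at B3LYP-D3(BJ)/def2-SVP, in electronic energy: the two values count as about the same. The barrier, counted from the reactant at its lowest located minimum, moves by 0.0 kcal/mol on the way from the gas phase into the SMD (solvation model based on density) continuum model of toluene, at B3LYP-D3(BJ)/def2-SVP, in electronic energy: the two values count as about the same.

B: How high is the climb, then?

A: In the calculation, on the geometries optimised at B3LYP-D3(BJ)/def2-SVP, the saddle point's and those of the minima on both sides, the barrier in electronic energy above the minimum at the reactant end of the path in the gas phase comes to 25.5 kcal/mol at B3LYP-D3(BJ)/def2-SVP, 27.2 kcal/mol at B3LYP-D3(BJ)/def2-TZVP, 28.7 kcal/mol at ωB97X-D/6-311+G(d,p), 27.1 kcal/mol at ωB97X-D/def2-SVP and 23.5 kcal/mol at PBE0-D3(BJ)/def2-SVP. The blind forecast of 33.0 kcal/mol for the barrier in electronic energy above the minimum at the reactant end of the path at PBE0-D3(BJ)/def2-SVP//B3LYP-D3(BJ)/def2-SVP in the gas phase came out 9.5 kcal/mol too high.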